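The forecaster thought at once of a hydrogen migration across a conjugated diene set in a ring. The structures as drawn allow that reading. The reactant `C[Si](C)(C)O[C@H:8]1C[CH:2]=[CH:3][CH:7]=[CH:1]1` is a six-membered carbocycle in which C8 carries both the trimethylsiloxy group and H8. From C8 the chain of ring atoms runs through C1, C7 and C3 to C2, and one unlabelled methylene carbon links C2 back to C8. In the product `C[Si](C)(C)O[C:8]1=[CH:1][CH:7]=[CH:3][CH2:2]C1` the former H8 stands on C2. H8-C8 breaks and H8-C2 forms. C8-C1 rises to a double bond and C7-C3 rises to a double bond, whereas C1-C7 drops to a single bond and C3-C2 drops to a single bond.

The forecaster reasoned that the ring would keep the two ends of the chain close to each other. It reasoned that the oxygen substituent should weaken the bond from C8 to the migrating hydrogen somewhat, and that it should stabilise the character developing on that carbon in a cyclic transition state. The forecaster argued that the product should lie below the reactant, since the oxygen would then stand on a double bond conjugated with the other one. On the height of the climb, it expected some relief from the substituent, but it still expected a demanding transfer in which a strong bond to hydrogen would have to give way. The forecaster pictured the migrating hydrogen roughly midway between the two carbons, with both partial bonds stretched beyond their normal lengths. It expected the breaking bond to be somewhat the shorter of the two, and it guessed a central transition state.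

The geometry of the saddle point comes before any energy. In the optimised structure the new contact appears as H8-C2 at 1.57 Å at the transition state, against H8-C2 at 1.11 Å at the product end of the path. On this distance, the blind forecast of 1.46 Å for H8-C2 at the transition state was 0.11 Å too short, which counts as a hit. The bond being given up is found as H8-C8 at 1.52 Å, starting from H8-C8 at 1.11 Å at the reactant end of the path. The blind forecast of 1.39 Å for H8-C8 at the transition state was 0.13 Å too short, which counts as a hit.

How far the electronic reorganisation has come is a separate question from the distances. For what comes next, the charges are IAO charges and the bond orders are of Wiberg's kind, in the IAO basis, at B3LYP-D3(BJ)/def2-SVP. The analysis shows H8-C2 with a bond order of 0.41 at the transition state and H8-C8 with a bond order of 0.43. In the carbon chain it shows C8-C1 with a bond order of 1.29, C1-C7 with a bond order of 1.48 and C7-C3 with a bond order of 1.42, and beside them C3-C2 with a bond order of 1.43. Expressed as progress, on average the two forming and breaking bonds stand at 48% of their change in bond order. As to where the saddle point lies between the two ends, the blind forecast that the transition state would be central holds: the saddle point is central.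

The energy remains. Throughout, energies are given in electronic energy with zero-point energy at ωB97M-V/def2-TZVP//B3LYP-D3(BJ)/def2-SVP in the gas phase, unless something else is named, and a barrier is counted from the reactant at its lowest located minimum. The reaction as a whole has a -5.5 kcal/mol reaction energy in electronic energy with zero-point energy between the separate, relaxed molecules of the two sides at ωB97M-V/def2-TZVP//B3LYP-D3(BJ)/def2-SVP in the gas phase. For the migration of H8 the calculation gives a barrier in electronic energy with zero-point energy above the reactant at its lowest located minimum at ωB97M-V/def2-TZVP//B3LYP-D3(BJ)/def2-SVP in the gas phase that comes to 37.8 kcal/mol. Set against this value, the blind forecast of 36.0 kcal/mol for the barrier in electronic energy with zero-point energy above the reactant at its lowest located minimum at ωB97M-V/def2-TZVP//B3LYP-D3(BJ)/def2-SVP in the gas phase was 1.8 kcal/mol too low, which counts as a hit.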